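`O=[c:7]1[o:9][n:3][c:1](-[c:8]2ccccn2)[o:6]1>>O=[C:7]=[O:9].c1cc[c:8]([N:3]=[C:1]=[O:6])nc1`

`O=[c:7]1[o:9][n:3][c:1](-[c:8]2cc(F)cc(F)c2)[o:6]1>>O=[C:7]=[O:9].Fc1cc(F)c[c:8]([N:3]=[C:1]=[O:6])c1`

As drawn, from left to right, either reaction is a loss of carbon dioxide from a dioxazolone to an isocyanate (the Lossen type).

The single change between the two structures is the group on C1. The 2-pyridyl member carries a pyridine ring there, attached through its carbon C8, and the ring nitrogen is bonded directly to C8. The 3,5-difluorophenyl member carries a benzene ring, also attached through C8, with a fluorine on each of two ring carbons; one ring carbon separates each of these from C8. Each reactant has a five-membered ring of C7, O9, N3, C1 and O6, and C7 also bears a carbonyl oxygen outside the ring. The bonds that change are the same in both members. C8-C1 breaks, N3-O9 breaks, C7-O6 breaks, and one new bond forms, C8-N3. O9-C7 rises to a double bond, and so does C1-O6. The varied group thus stands on an atom that gives up a bond, and its own atom C8 is a reacting atom, with N3 as its new partner. Each five-membered ring comes apart into two products: carbon dioxide, which holds C7 and O9, and an isocyanate, in which N3 bears the intact pyridine or difluorobenzene ring and C1 bears O6.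

For either member a barrier is the height above the reactant at its lowest located minimum; the numbers compared are electronic energies at B3LYP-D3(BJ)/def2-SVP; which barrier is the lower is said only for gaps over 1.0 kcal/mol; one set of geometries, from the gas phase, serves both media.

In the gas phase the calculation gives 41.5 kcal/mol for the 2-pyridyl member and 42.7 kcal/mol for the 3,5-difluorophenyl member: the two lie 1.2 kcal/mol apart, and the 2-pyridyl member has the lower barrier.

In a conductor-like polarizable continuum model of acetonitrile, the 2-pyridyl member has a barrier of 41.1 kcal/mol and the 3,5-difluorophenyl member one of 42.6 kcal/mol, a gap of 1.5 kcal/mol with the 2-pyridyl member as the lower.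

From the gas phase to the conductor-like model of acetonitrile the 2-pyridyl member's barrier moves by -0.4 kcal/mol and the 3,5-difluorophenyl member's by -0.1 kcal/mol; with its sign, as the 3,5-difluorophenyl member's barrier less the 2-pyridyl member's, the gap reads +1.2 kcal/mol and then +1.5 kcal/mol: a move of 0.3 kcal/mol.

Taking the counted pairs of the class together, 269 pairs of 190 reactions, a gap moves by 0.4 kcal/mol in the median where a barrier moves by 0.7 kcal/mol (sizes alone), and by 0.9 kcal/mol or less in eight pairs of ten; where the gap is called in the gas phase, in 63 pairs, the order holds in the conductor-like model of acetonitrile in 51, turns in none and is too close to call in 12; the count holds this pair too.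

Where a further pair of the class comes in, the gap in the gas phase stands for the gap in the conductor-like model of acetonitrile, give or take 0.9 kcal/mol in eight cases of ten; a single barrier moves further, though by less than twice as much: 0.7 kcal/mol in the median against 0.4 kcal/mol; the 0.9 kcal/mol comes from the spread of the gaps' moves and holds nothing of the error of the continuum model.

Here the gap moves by 0.3 kcal/mol and so lies within the 0.9 kcal/mol that eight of ten keep; the pair's order holds: the 2-pyridyl member has the lower barrier in the gas phase and in the conductor-like model of acetonitrile.

How often such an estimate holds was counted on some computed cases of the class; for further cases it may hold less often.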